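Start at the reactant end of the path, where every bond is as drawn and nothing has begun to change. The molecule there is `CC1=CC(=O)[C@@]1(C)c1cccnc1`, and the step that starts from it, with the reacting atoms labelled, is `C[C:3]1=[CH:6][C:8](=O)[C@@:4]1(C)c1cccnc1>>C/[C:3]([CH:6]=[C:8]=O)=[C:4](/C)c1cccnc1`. As drawn, from left to right, this step is an electrocyclic ring opening of a cyclobutenone to a vinylketene.

Read the reactant atom by atom. It holds a four-membered ring of carbon atoms, with one carbon-carbon double bond and one ketone carbonyl in the ring. Walk round that ring from the alkene end. C3 carries a methyl group and is double-bonded to C6. C6 carries one hydrogen and is joined to C8. C8 is the carbonyl carbon, with its oxygen outside the ring and no other group on it, and it is joined to C4. C4 closes the ring back to C3. It carries no hydrogen: its two remaining positions hold a methyl group and a pyridine ring, attached through the ring carbon meta to the pyridine nitrogen. C4 is therefore a quaternary stereocentre right beside the carbonyl.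

Now the changes, bond by bond. C8-C4 breaks, and this is the one bond lost; it opens the ring. The bond that breaks has the carbonyl carbon at one end and the carbon bearing the pyridine ring at the other. No bond forms between atoms that were apart. The other three changes lie between atoms already joined. C8-C6 rises to a double bond, which gives C8 a double bond to C6 and a double bond to its oxygen: this is the ketene end. C3-C4 rises to a double bond. C6-C3 drops to a single bond.

The product is the open chain `C/[C:3]([CH:6]=[C:8]=O)=[C:4](/C)c1cccnc1`. In it, C4 is an alkene carbon that still bears its methyl group and the pyridine ring, and its stereocentre is gone. C3 is the other alkene carbon and still bears its methyl group. C6 keeps its hydrogen and links C3 to the ketene carbon C8. The pyridine ring is the one ring left, and none of its bonds is among those that change.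

Counted from the minimum at the reactant end of the path, the energies are electronic, at B3LYP-D3(BJ)/def2-SVP in the gas phase; how far a bond has come is measured by the share made of its change in Wiberg bond order from end to end of the path. 24.5 kcal/mol up to the saddle point, -0.5 kcal/mol from end to end of the path. The saddle point in numbers: C8-C4 2.16 Å (bond order 0.35). 63%: so far the breaking bond has come at the saddle point; over 632 steps of the class, computed alike, the median is 59%, and the middle eight tenths run from 56% to 63%: this step lies at the upper edge of that span, within a point of its end. Up to a reaction energy of -1.5 kcal/mol, their median, these steps make up the half with the lower reaction energies, with saddle points at a median of 58%; the other half at 60%: in this class the bonds have come less far at the saddle points of the steps with the lower reaction energies; this step is of the half with the higher reaction energies. Three classes computed alike, in the order of their median reaction energies, each with that median and with the median of how far the bonds have come at its saddle points: a 1,3-dipolar cycloaddition of a nitrile oxide to an alkyne, 118 steps: -76.2 kcal/mol, 18%; a [2+2] cycloaddition of two ketenes to a cyclobutane-1,3-dione, 68 steps: -27.8 kcal/mol, 39%; this step's class, 632 steps: -1.5 kcal/mol, 59%. Within 4 points of the median of this step's class: there lie eight of ten or more of its steps, and so much a next step of the class has to allow for; less far the lower that next step's reaction energy.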